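`Cl[C:4]([CH:7]=[CH2:8])=[CH2:6].COC(=O)[C:2](Br)=[CH2:5]`

Look at the ring of six reacting atoms at the saddle point: C2, C5, C8, C7, C4 and C6. The diene `[CH2:8]=[CH:7][C:4](=[CH2:6])Cl` brings C6, C4, C7 and C8, with the chlorine on C4. Its partner `[CH2:5]=[C:2](Br)C(=O)OC` brings C2 and C5, and C2 carries both the bromine and the ester group. What has to happen on the way to `COC(=O)[C@@:2]1(Br)[CH2:5][CH2:8][CH:7]=[C:4](Cl)[CH2:6]1`? Two new bonds: C8-C5 forms and C6-C2 forms. Inside the diene, C7-C4 rises to a double bond, while C8-C7 drops to a single bond and C4-C6 drops to a single bond. In the partner, C5-C2 drops to a single bond. The diene is s-cis in the transition state, and the approach is exo.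

Now you want an energy, and an energy always belongs to a level. For everything that comes next, the level is B3LYP-D3(BJ)/def2-SVP in the gas phase and the energies are given in electronic energy, unless something else is named; a barrier is counted from the separated molecules. The saddle point and the minima on both sides were optimised there, and every other level is a single point on those geometries. How high is the climb at the geometry's own level? The calculation finds an 11.3 kcal/mol barrier in electronic energy above the separated molecules at B3LYP-D3(BJ)/def2-SVP in the gas phase. And what lies on the product side? There you meet a reaction energy in electronic energy between the separate, relaxed molecules of the two sides at B3LYP-D3(BJ)/def2-SVP in the gas phase that comes to -50.8 kcal/mol.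

What happens to the number when you read it at another level? Take the other two levels with the same exchange-correlation recipe, one basis set after the other. You get a 10.7 kcal/mol barrier in electronic energy above the separated molecules at B3LYP-D3(BJ)/6-31G(d)//B3LYP-D3(BJ)/def2-SVP in the gas phase. Set against B3LYP-D3(BJ)/def2-SVP, B3LYP-D3(BJ)/6-31G(d)//B3LYP-D3(BJ)/def2-SVP moves the barrier, counted from the separated molecules, by 0.6 kcal/mol, which counts as about the same, both in electronic energy in the gas phase. Next in line stands a 14.8 kcal/mol barrier in electronic energy above the separated molecules at B3LYP-D3(BJ)/def2-TZVP//B3LYP-D3(BJ)/def2-SVP in the gas phase. Set against B3LYP-D3(BJ)/def2-SVP, B3LYP-D3(BJ)/def2-TZVP//B3LYP-D3(BJ)/def2-SVP raises the barrier, counted from the separated molecules, by 3.5 kcal/mol, both in electronic energy in the gas phase.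

Which numbers do the two remaining levels give? Again one basis set after the other. On the same geometries you find a 14.2 kcal/mol barrier in electronic energy above the separated molecules at M06-2X/6-31G(d)//B3LYP-D3(BJ)/def2-SVP in the gas phase. Set against B3LYP-D3(BJ)/def2-SVP, M06-2X/6-31G(d)//B3LYP-D3(BJ)/def2-SVP raises the barrier, counted from the separated molecules, by 2.9 kcal/mol, both in electronic energy in the gas phase. The final entry is a 17.4 kcal/mol barrier in electronic energy above the separated molecules at M06-2X/def2-TZVP//B3LYP-D3(BJ)/def2-SVP in the gas phase. Set against B3LYP-D3(BJ)/def2-SVP, M06-2X/def2-TZVP//B3LYP-D3(BJ)/def2-SVP raises the barrier, counted from the separated molecules, by 6.1 kcal/mol, both in electronic energy in the gas phase.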